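The (trimethylsilyl)methyl member: `C[Si](C)(C)C[C:2]1=[CH:1][C@H:7](C)[N:4]=[N:5][CH2:9]1>>C[Si](C)(C)C[C:2](/[CH:1]=[CH:7]\C)=[CH2:9].[N:5]#[N:4]`

The dimethoxymethyl member: `COC(OC)[C:2]1=[CH:1][C@@H:7](C)[N:4]=[N:5][CH2:9]1>>COC(OC)[C:2](/[CH:1]=[CH:7]\C)=[CH2:9].[N:4]#[N:5]`

Taken from left to right as drawn, each of the two reactions is a retro-Diels-Alder loss of dinitrogen from a 3,6-dihydropyridazine to a diene.

Common to the two members is the ring on the left-hand side: six atoms, running C1, C2, C9, N5, N4, C7, with a methyl group on C7 and double bonds at C1-C2 and N5-N4. Common to them as well is the division of the right-hand side into two molecules: an open-chain diene that holds every carbon atom of the left-hand side, and dinitrogen, made up of N4 and N5. In both reactions C7-N4 and C9-N5 break, and the ring is gone. C7-C1 rises to a double bond, C2-C9 rises to a double bond, and C1-C2 drops to a single bond. N5-N4, a double bond on the left-hand side, is a triple bond on the right-hand side.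

The one group that is changed stands on C2. In the (trimethylsilyl)methyl member it is a methylene carbon bearing a trimethylsilyl group; in the dimethoxymethyl member it is a carbon bearing one hydrogen and two methoxy groups. On the left-hand side C2 is a ring carbon bonded to C1 and C9; on the right-hand side it is an inner carbon of the diene, with C9 as the methylene end beside it. The group therefore sits directly on an atom whose bonds change. C9 is next to C2, and C1 separates C7 from C2.

A difference of 1.0 kcal/mol or less is too close to call; above that, the lower reaction energy is the more negative or less positive one; the reaction energies compared are electronic ones, for the gas phase; a reaction energy is, for both members, the difference between the separate, relaxed molecules of the two sides, left-hand side subtracted from right-hand side; the four numbers rest on the structures optimised at B3LYP-D3(BJ)/def2-SVP.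

For the reaction energy at B3LYP-D3(BJ)/def2-SVP the calculation returns -25.7 kcal/mol for the (trimethylsilyl)methyl member and -28.3 kcal/mol for the dimethoxymethyl member; the difference comes to 2.6 kcal/mol, and the lower value belongs to the dimethoxymethyl member.

The (trimethylsilyl)methyl member's reaction energy at ωB97M-V/def2-TZVP amounts to -31.2 kcal/mol, the dimethoxymethyl member's to -33.1 kcal/mol: the dimethoxymethyl member is lower in reaction energy by 1.9 kcal/mol.

The dimethoxymethyl member's reaction energy less the (trimethylsilyl)methyl member's equals the energy of an exchange on paper, in which the dimethoxymethyl member's reaction runs forwards and the (trimethylsilyl)methyl member's backwards.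

The shifts from B3LYP-D3(BJ)/def2-SVP to ωB97M-V/def2-TZVP are -5.5 kcal/mol (the (trimethylsilyl)methyl member) and -4.8 kcal/mol (the dimethoxymethyl member); the difference was -2.6 kcal/mol and becomes -1.9 kcal/mol: a change of 0.7 kcal/mol.

The count for this class covers 315 pairs built from 253 reactions: a reaction energy shifts by 4.5 kcal/mol in the median, a difference by 0.5 kcal/mol (sizes only); eight in ten differences change by 1.2 kcal/mol at most; 240 pairs can be ranked at B3LYP-D3(BJ)/def2-SVP, and at ωB97M-V/def2-TZVP the ranking is unchanged in 201, reversed in none and lost, as too close, in 39; the pairs counted for the class include this pair.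

For a pair of the class that was not counted, estimate the difference at ωB97M-V/def2-TZVP by the one at B3LYP-D3(BJ)/def2-SVP; eight times out of ten the two lie within 1.2 kcal/mol; the ranking is kept in 201 of 240 ranked pairs; for a single reaction energy the median shift is 4.5 kcal/mol: at least twice a difference's 0.5 kcal/mol; the accuracy of either level is not what these counts test.

Held against that rule, this pair's difference changes by 0.7 kcal/mol, within the rule's 1.2 kcal/mol; the ranking is the same both times: the dimethoxymethyl member lies lower at B3LYP-D3(BJ)/def2-SVP and at ωB97M-V/def2-TZVP.

How often such an estimate holds was counted on some computed cases of the class; for further cases it may hold less often.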